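What barrier and what transition state belong to the step `C[C:5](C)=[CH:7]O.[H]/N=[C:4](/C)[NH2:6]>>[H]/N=[C:4](/C)[CH:7](O)[C:5](C)(C)[NH2:6]`?

The forecaster saw only the structures, the changing bonds, the level and the medium, and it saw no number of the calculation. Partner A is `[H]/N=[C:4](/C)[NH2:6]`, which bears C4 and N6, and partner B is `C[C:5](C)=[CH:7]O`, which bears C5 and C7. As drawn, C4 carries a methyl group, the imine nitrogen and N6. C5 carries two methyl groups and is double-bonded to C7, which carries the hydroxyl group. In the step C4-C7 forms, N6-C5 forms and C4-N6 breaks, while C5-C7 drops to a single bond. The reacting atoms C4, N6, C5 and C7 form a ring of four atoms at the transition state.

The forecaster reasoned that this step would trade the old carbon-nitrogen bond and the pi part of the double bond for two new bonds across that ring. It concluded that such a four-centre exchange between neutral closed-shell molecules should be orbitally unfavourable. The forecaster argued that the departing nitrogen should be a poor leaving group without protonation. It also reasoned that nothing in these molecules would supply the charge separation or proton relay needed to soften the transition state. The forecaster expected the barrier to get only partial help from the substituents. It judged that the step should be roughly thermoneutral, so that the transition state should be central. The forecaster expected all four atoms to share the bonding change. It expected C4-N6 to be clearly stretched at the transition state and C4-C7 to be still long.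

In the calculation, the path has a single stage, and the transition state has a single imaginary frequency of 508i cm-1. For the bond that breaks, the optimised structures give C4-N6 measuring 1.37 Å at the reactant end of the path and C4-N6 measuring 1.53 Å at the transition state. The forecast of 1.90 Å for C4-N6 was 0.37 Å too long. The new carbon-carbon bond has C4-C7 measuring 1.77 Å. The forecast of 2.15 Å for C4-C7 was 0.38 Å too long. Its final value is C4-C7 measuring 1.54 Å at the product end of the path. The new carbon-nitrogen bond appears with N6-C5 measuring 2.03 Å at the transition state and ends with N6-C5 measuring 1.47 Å at the product end of the path.

How high does this geometry lie? The level is ωB97M-V/def2-TZVP//B3LYP-D3(BJ)/def2-SVP in the gas phase and the energies are given in electronic energy, unless something else is named; a barrier is counted from the complex of the two partners. The geometry has a price, namely 33.1 kcal/mol of electronic energy to distort partner A into its transition-state shape at B3LYP-D3(BJ)/def2-SVP in the gas phase. For the other molecule the price is 24.7 kcal/mol of electronic energy to distort partner B into its transition-state shape at B3LYP-D3(BJ)/def2-SVP in the gas phase. Next comes an electronic interaction energy of -7.1 kcal/mol between the two distorted partners at the transition state at B3LYP-D3(BJ)/def2-SVP in the gas phase. The step as a whole has a reaction energy of -0.1 kcal/mol in electronic energy between the minima at the two ends of the path at ωB97M-V/def2-TZVP//B3LYP-D3(BJ)/def2-SVP in the gas phase. A first figure for the climb is a barrier in electronic energy above the separated molecules at B3LYP-D3(BJ)/def2-SVP in the gas phase that comes to 50.6 kcal/mol. The figure that answers the question is a barrier in electronic energy above the complex of the two partners at ωB97M-V/def2-TZVP//B3LYP-D3(BJ)/def2-SVP in the gas phase that comes to 65.1 kcal/mol. The blind forecast of 45.0 kcal/mol for the barrier in electronic energy above the complex of the two partners at ωB97M-V/def2-TZVP//B3LYP-D3(BJ)/def2-SVP in the gas phase was 20.1 kcal/mol too low.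

What remains is the look of the transition state. Bond orders are Wiberg bond orders in the IAO basis and charges are IAO charges, at B3LYP-D3(BJ)/def2-SVP. Which way does charge travel? The gap from the HOMO of partner A to the LUMO of partner B at B3LYP-D3(BJ)/def2-SVP, 7.5 eV, is larger than the gap from the HOMO of partner B to the LUMO of partner A at B3LYP-D3(BJ)/def2-SVP, 6.7 eV. In the calculation, partner B has given up 0.16 e of charge at the transition state, and partner A has taken up 0.16 e of charge at the transition state. The ring carries C4-C7 with a bond order of 0.63 at the transition state, N6-C5 with a bond order of 0.39 and C4-N6 with a bond order of 0.87. The old double bond stands at C5-C7 with a bond order of 1.12. C4-C7 has covered 66% of the way to its product bond order, and N6-C5 has covered 39% of the way to its product bond order. For the bond that breaks, C4-N6 has covered 29% of the way to its product bond order. The three forming and breaking bonds have made 44% of their change in bond order on average, with a synchronicity of 0.76 at the transition state. The blind forecast that the transition state would be central holds: this is a central transition state.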